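`O=[S:8]1CCC1.FC(F)(F)[C:4](=[O:2])[O:1][OH:5]`

Two methylene groups flank S8 in the sulfoxide `O=[S:8]1CCC1`, where S8 also carries an oxygen and closes a four-membered ring with three carbons. In the peracid `FC(F)(F)[C:4](=[O:2])[O:1][OH:5]`, a trifluoromethyl group stands on C4, which also carries the doubly bonded O2 and the singly bonded O1; O1 is joined to O5, and O5 bears H5. The step as drawn is `O=[S:8]1CCC1.FC(F)(F)[C:4](=[O:2])[O:1][OH:5]>>O=[S:8]1(=[O:5])CCC1.FC(F)(F)[C:4]([OH:2])=[O:1]`. The step drawn here, read from left to right, is an oxidation of a sulfoxide to a sulfone by a peracid. The barrier is computed for the neutral sulfoxide and the neutral peracid in the gas phase, so it gives no rate, and this step alone does not show how a sulfoxide compares with its sulfide.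

On the right, S8 carries two oxygens in `O=[S:8]1(=[O:5])CCC1`, and C4 carries O1 and O2 in the acid `[O:1]=[C:4]([OH:2])C(F)(F)F`, with the former H5 now on O2. Two bonds form, S8-O5 and H5-O2, and two break, O5-H5 and O5-O1. O1-C4 rises to a double bond, and C4-O2 drops to a single bond. O5 thus travels from O1 to S8, and H5 passes from O5 to O2.

The saddle point and the minima on both sides were optimised at B3LYP-D3(BJ)/def2-SVP; each other level named below is a single point on those optimised structures. How high is the barrier at the level of the optimisation? Which zero is it counted from? And what does the barrier read with a second basis set, and with a second functional and its own basis set?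

The setting, unless another is named: electronic energy, B3LYP-D3(BJ)/def2-SVP, the gas phase, with a barrier measured from the separated molecules. For the saddle point of this step, the calculation gives a 0.9 kcal/mol barrier at B3LYP-D3(BJ)/def2-SVP in the gas phase, in electronic energy, above the separated molecules. The whole step comes with a reaction energy of -54.1 kcal/mol at B3LYP-D3(BJ)/def2-SVP in the gas phase, in electronic energy, between the separate, relaxed molecules of the two sides. The same saddle point also stands at an 8.9 kcal/mol barrier at B3LYP-D3(BJ)/def2-SVP in the gas phase, in electronic energy, above the complex of the two partners. Counted from the complex of the two partners the barrier in electronic energy at B3LYP-D3(BJ)/def2-SVP in the gas phase is 8.0 kcal/mol higher than counted from the separated molecules. One caution: in a basis of this size each partner borrows the other's basis functions once the two are close, which lowers the complex and the transition state by a few kcal/mol against the separated molecules (basis-set superposition).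

The next level is B3LYP-D3(BJ)/def2-TZVP, with the same functional and another basis set. On the optimised structures it returns a 1.3 kcal/mol barrier at B3LYP-D3(BJ)/def2-TZVP//B3LYP-D3(BJ)/def2-SVP in the gas phase, in electronic energy, above the separated molecules. From B3LYP-D3(BJ)/def2-SVP to B3LYP-D3(BJ)/def2-TZVP//B3LYP-D3(BJ)/def2-SVP the barrier, counted from the separated molecules, moves by 0.4 kcal/mol: the two values count as about the same; both barriers are in electronic energy in the gas phase. The complex as zero brings a 6.3 kcal/mol barrier at B3LYP-D3(BJ)/def2-TZVP//B3LYP-D3(BJ)/def2-SVP in the gas phase, in electronic energy, above the complex of the two partners. For the whole step, the entry is a reaction energy of -70.4 kcal/mol at B3LYP-D3(BJ)/def2-TZVP//B3LYP-D3(BJ)/def2-SVP in the gas phase, in electronic energy, between the separate, relaxed molecules of the two sides.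

The last level brings another functional and another basis set, and its value for the saddle point is a 13.8 kcal/mol barrier at M06-2X/6-31G(d)//B3LYP-D3(BJ)/def2-SVP in the gas phase, in electronic energy, above the separated molecules. From B3LYP-D3(BJ)/def2-SVP to M06-2X/6-31G(d)//B3LYP-D3(BJ)/def2-SVP the barrier, counted from the separated molecules, rises by 12.9 kcal/mol; both barriers are in electronic energy in the gas phase. The whole step there comes with a reaction energy of -58.0 kcal/mol at M06-2X/6-31G(d)//B3LYP-D3(BJ)/def2-SVP in the gas phase, in electronic energy, between the separate, relaxed molecules of the two sides.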